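Which bonds have to be made and broken in `C/[C:3](O)=[C:7](C)\[C:1](N)=[CH:5]/N>>C[C:3]1(O)[CH:5](N)[C:1](N)=[C:7]1C`? You make one new bond, C3-C5. You lose none outright. C3-C7 drops to a single bond, C1-C5 drops to a single bond, and C1-C7 rises to a double bond.

Look at what sits on those four carbons. C3 carries a hydroxy group and a methyl group, C7 carries a methyl group, and C1 and C5 carry an amino group each. Now read the product: C3, C5, C1 and C7 stand in a four-membered ring, and the remaining double bond lies between C1 and C7. At the saddle point, too, the reacting atoms form a ring of four atoms.

The saddle point and the minima on both sides were optimised at B3LYP-D3(BJ)/def2-SVP in gas phase, and every other level you meet today is a single point on those structures. So what is open? How high is the barrier? What does each of the other levels give for it? And how far does each of them lie from the geometry's own level?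

One convention for all that follows: the level is B3LYP-D3(BJ)/def2-SVP in the gas phase and the energies are given in electronic energy, unless something else is named; a barrier is counted from the minimum at the reactant end of the path.

Start with the geometry's own level, where the calculation gives a barrier in electronic energy above the minimum at the reactant end of the path at B3LYP-D3(BJ)/def2-SVP in the gas phase that comes to 37.9 kcal/mol. Now the single points. Keep the basis set and you have a barrier in electronic energy above the minimum at the reactant end of the path at B3LYP/def2-SVP//B3LYP-D3(BJ)/def2-SVP in the gas phase that comes to 37.9 kcal/mol. Change functional and basis set and you get a barrier in electronic energy above the minimum at the reactant end of the path at M06-2X/def2-TZVP//B3LYP-D3(BJ)/def2-SVP in the gas phase that comes to 42.1 kcal/mol. Change the functional once again, on that same basis set, and you reach a barrier in electronic energy above the minimum at the reactant end of the path at ωB97M-V/def2-TZVP//B3LYP-D3(BJ)/def2-SVP in the gas phase that comes to 40.5 kcal/mol.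

What about the two ends of the path? Taking the levels in the same order, you begin with a 3.6 kcal/mol reaction energy in electronic energy between the minima at the two ends of the path at B3LYP-D3(BJ)/def2-SVP in the gas phase. Next stands a 2.7 kcal/mol reaction energy in electronic energy between the minima at the two ends of the path at B3LYP/def2-SVP//B3LYP-D3(BJ)/def2-SVP in the gas phase. Then you have a 2.8 kcal/mol reaction energy in electronic energy between the minima at the two ends of the path at M06-2X/def2-TZVP//B3LYP-D3(BJ)/def2-SVP in the gas phase, and the series closes with a 0.3 kcal/mol reaction energy in electronic energy between the minima at the two ends of the path at ωB97M-V/def2-TZVP//B3LYP-D3(BJ)/def2-SVP in the gas phase.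

Now go back to the barrier and measure each level against the geometry's own. What does the dispersion term do? At B3LYP-D3(BJ)/def2-SVP, in electronic energy, the D3(BJ) dispersion term moves the barrier, counted from the minimum at the reactant end of the path, by 0.0 kcal/mol, which counts as about the same. And the next level in your list? Going from B3LYP-D3(BJ)/def2-SVP to M06-2X/def2-TZVP//B3LYP-D3(BJ)/def2-SVP, in electronic energy in the gas phase, raises the barrier, counted from the minimum at the reactant end of the path, by 4.2 kcal/mol. What remains? Going from B3LYP-D3(BJ)/def2-SVP to ωB97M-V/def2-TZVP//B3LYP-D3(BJ)/def2-SVP, in electronic energy in the gas phase, raises the barrier, counted from the minimum at the reactant end of the path, by 2.5 kcal/mol.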